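A: In `CN(C)C(=O)[CH2:4][C:2](=O)[N-:9][N+:5](C)(C)C>>CN(C)C(=O)[CH2:4][N:9]=[C:2]=O.C[N:5](C)C`, C4-N9 forms while C4-C2 and N9-N5 break. As drawn, from left to right, this step is a Curtius-type rearrangement of an N-acyl aminimide, the carbon group passing from the acyl carbon to nitrogen as the tertiary amine leaves.

B: What happens at C2 and N9?

A: C2 keeps its oxygen, and C2-N9 rises to a double bond. N5 departs with its three methyl groups.

B: Where do the structures come from?

A: The saddle point and the minima on both sides were optimised at B3LYP-D3(BJ)/def2-SVP, and every other level here is a single point on those geometries.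

B: So two questions stay open. How high is the barrier at each level, and how far does the number differ from one level to the next? The reaction energy raises the same questions.

A: The setting, unless another is named: electronic energy, B3LYP-D3(BJ)/def2-SVP, the gas phase, with a barrier measured from the reactant at its lowest located minimum. For this step the calculation gives a barrier of 35.0 kcal/mol above the reactant at its lowest located minimum, in electronic energy at B3LYP-D3(BJ)/def2-SVP in the gas phase. Across the whole step it finds a reaction energy that comes to -16.3 kcal/mol between the separate, relaxed molecules of the two sides, in electronic energy at B3LYP-D3(BJ)/def2-SVP in the gas phase.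

B: Keep the functional and swap the basis set. What comes out at B3LYP-D3(BJ)/6-31G(d)?

A: On those geometries the step comes out with a barrier of 33.6 kcal/mol above the reactant at its lowest located minimum, in electronic energy at B3LYP-D3(BJ)/6-31G(d)//B3LYP-D3(BJ)/def2-SVP in the gas phase. For the whole step there is a reaction energy that comes to -13.6 kcal/mol between the separate, relaxed molecules of the two sides, in electronic energy at B3LYP-D3(BJ)/6-31G(d)//B3LYP-D3(BJ)/def2-SVP in the gas phase. From B3LYP-D3(BJ)/def2-SVP to B3LYP-D3(BJ)/6-31G(d)//B3LYP-D3(BJ)/def2-SVP the barrier, counted from the reactant at its lowest located minimum, falls by 1.4 kcal/mol; both barriers are in electronic energy in the gas phase.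

B: Now another functional, on the basis set of the geometry: what does PBE0-D3(BJ)/def2-SVP give?

A: The step carries a barrier of 40.0 kcal/mol above the reactant at its lowest located minimum, in electronic energy at PBE0-D3(BJ)/def2-SVP//B3LYP-D3(BJ)/def2-SVP in the gas phase. Its two sides are separated by a reaction energy that comes to -13.9 kcal/mol between the separate, relaxed molecules of the two sides, in electronic energy at PBE0-D3(BJ)/def2-SVP//B3LYP-D3(BJ)/def2-SVP in the gas phase. From B3LYP-D3(BJ)/def2-SVP to PBE0-D3(BJ)/def2-SVP//B3LYP-D3(BJ)/def2-SVP the barrier, counted from the reactant at its lowest located minimum, rises by 5.0 kcal/mol; both barriers are in electronic energy in the gas phase.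

B: And M06-2X/6-311+G(d,p)?

A: Here the calculation finds a barrier of 40.9 kcal/mol above the reactant at its lowest located minimum, in electronic energy at M06-2X/6-311+G(d,p)//B3LYP-D3(BJ)/def2-SVP in the gas phase. The two sides then stand at a reaction energy that comes to -13.3 kcal/mol between the separate, relaxed molecules of the two sides, in electronic energy at M06-2X/6-311+G(d,p)//B3LYP-D3(BJ)/def2-SVP in the gas phase. From B3LYP-D3(BJ)/def2-SVP to M06-2X/6-311+G(d,p)//B3LYP-D3(BJ)/def2-SVP the barrier, counted from the reactant at its lowest located minimum, rises by 5.9 kcal/mol; both barriers are in electronic energy in the gas phase.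

B: That leaves two levels on a shared basis set. Take ωB97X-D/def2-TZVP next.

A: This one assigns the step a barrier of 38.8 kcal/mol above the reactant at its lowest located minimum, in electronic energy at ωB97X-D/def2-TZVP//B3LYP-D3(BJ)/def2-SVP in the gas phase. Its two sides are separated by a reaction energy that comes to -17.3 kcal/mol between the separate, relaxed molecules of the two sides, in electronic energy at ωB97X-D/def2-TZVP//B3LYP-D3(BJ)/def2-SVP in the gas phase. From B3LYP-D3(BJ)/def2-SVP to ωB97X-D/def2-TZVP//B3LYP-D3(BJ)/def2-SVP the barrier, counted from the reactant at its lowest located minimum, rises by 3.8 kcal/mol; both barriers are in electronic energy in the gas phase.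

B: And finally ωB97M-V/def2-TZVP?

A: On the same geometries the step comes out with a barrier of 40.0 kcal/mol above the reactant at its lowest located minimum, in electronic energy at ωB97M-V/def2-TZVP//B3LYP-D3(BJ)/def2-SVP in the gas phase. For the whole step there is a reaction energy that comes to -14.2 kcal/mol between the separate, relaxed molecules of the two sides, in electronic energy at ωB97M-V/def2-TZVP//B3LYP-D3(BJ)/def2-SVP in the gas phase. From B3LYP-D3(BJ)/def2-SVP to ωB97M-V/def2-TZVP//B3LYP-D3(BJ)/def2-SVP the barrier, counted from the reactant at its lowest located minimum, rises by 5.0 kcal/mol; both barriers are in electronic energy in the gas phase.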